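The groups at the reacting atoms can be read off the reaction as drawn, `COC(=O)[CH:3]=[N+:7]=[N-:1].C/[N:9]=[CH:6]/CC(F)F>>COC(=O)[C@@H:3]1[N:7]=[N:1][N:9](C)[C@@H:6]1CC(F)F`. As drawn, from left to right, this step is a 1,3-dipolar cycloaddition of a diazo compound to an imine. The diazo compound is methyl diazoacetate, and its linear unit runs C3, N7, N1. C3 bears one hydrogen and the methyl ester group, whose carbonyl carbon is bonded directly to C3. N7, the central nitrogen, carries the formal positive charge, and the terminal N1 carries the formal negative charge. The imine has its carbon-nitrogen double bond between C6 and N9. N9 bears a methyl group. C6 bears one hydrogen and a difluoroethyl chain: a methylene group is attached to C6, and the carbon beyond it carries two fluorine atoms and one hydrogen. The methyl group on N9 and the chain on C6 are drawn on opposite sides of the double bond. Two new bonds form between the molecules: C3-C6 joins the two carbon atoms, and N1-N9 joins the terminal nitrogen of the diazo unit to the imine nitrogen. C3-N7 drops to a single bond, and C6-N9 drops to a single bond. N7-N1 is drawn as a double bond on both sides of the arrow. The product contains a new five-membered ring of two carbon and three nitrogen atoms and carries no formal charges. Within that ring, C3 keeps the ester group, C6 keeps the difluoroethyl chain, N9 keeps the methyl group, and C3 and C6 are drawn as stereocentres. Geometries from B3LYP-D3(BJ)/def2-SVP; on them electronic energies in the gas phase, barriers from the separated molecules. -2.2 kcal/mol: by so much this step's barrier moves from M06-2X/def2-TZVP, 24.2 kcal/mol, to ωB97M-V/def2-TZVP, 22.0 kcal/mol. In its class, 54 steps computed alike, the same change comes to -1.8 kcal/mol in the median and to between -2.4 kcal/mol and -0.9 kcal/mol in eight of ten: this step lies inside that span. What to allow for on a next step of this class computed alike: 0.9 kcal/mol around the barrier at M06-2X/def2-TZVP with the class's median added, as in eight of ten or more of these steps. For this step too the sum came within the allowance: 22.4 kcal/mol, 0.4 kcal/mol from its barrier at ωB97M-V/def2-TZVP; with nothing added the two barriers lie 2.2 kcal/mol apart; this step is itself among the 54 steps counted.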